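`C[N+:8](=[CH2:2])[C-:5](C(F)(F)F)[C:6](C(F)(F)F)=[O:3]>>C[N:8]1[CH2:2][O:3][C:6](C(F)(F)F)=[C:5]1C(F)(F)F`

`CCC[C:6]([C-:5](C(F)(F)F)[N+:8](C)=[CH2:2])=[O:3]>>CCC[C:6]1=[C:5](C(F)(F)F)[N:8](C)[CH2:2][O:3]1`

The two reactions drawn here belong to one class: read from left to right, each is a ring closure of an acyl azomethine ylide to a 4-oxazoline.

The two reactants differ in one group, the one on C6: the trifluoromethyl member carries a trifluoromethyl group there, the propyl member a straight propyl chain. The rest of the drawing is the same in both. Each reactant is an open chain. N8 carries a methyl group and the plus charge, and it is double-bonded to the methylene carbon C2. C5, next to N8, carries the minus charge and a trifluoromethyl group of its own. C5 is joined to C6, a ketone carbon whose oxygen is O3. In both members, O3 bonds to C2, and C2-O3 is the bond that forms. C5-C6 rises to a double bond, N8-C2 drops to a single bond, and C6-O3 drops to a single bond. The varied group stands on C6, which gains no new neighbour and loses none; C6 is bonded directly to O3, the atom that takes the new bond. Each product is a neutral five-membered ring with one nitrogen and one oxygen. The trifluoromethyl member's product has trifluoromethyl groups on both C5 and C6; the propyl member's has a trifluoromethyl group on C5 and the propyl chain on C6.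

Two barriers that lie 1.0 kcal/mol or less apart count as too close to call; the energies in both media rest on the geometries optimised in the gas phase; for either member a barrier is the height above the reactant at its lowest located minimum; the kind of energy and the level stay the same throughout: electronic energy, at B3LYP-D3(BJ)/def2-SVP.

The trifluoromethyl member's barrier stands at 5.9 kcal/mol and the propyl member's at 3.5 kcal/mol in the gas phase, a gap of 2.4 kcal/mol with the propyl member as the lower.

For the trifluoromethyl member the barrier in a conductor-like polarizable continuum model of acetonitrile is 7.2 kcal/mol, for the propyl member it is 4.4 kcal/mol; the gap is 2.8 kcal/mol, and the lower barrier is the propyl member's.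

Going from the gas phase to the conductor-like model of acetonitrile, the barrier of the trifluoromethyl member moves by +1.3 kcal/mol, that of the propyl member by +0.9 kcal/mol; the gap between the two, counted as the propyl member's barrier less the trifluoromethyl member's, changes from -2.4 kcal/mol to -2.8 kcal/mol, by 0.4 kcal/mol.

Taking the counted pairs of the class together, 30 pairs of 33 reactions, barriers move by 0.9 kcal/mol in the median, gaps by 0.4 kcal/mol, each taken without its sign; in eight of ten pairs the gap moves by 0.8 kcal/mol at most; where the gap is called in the gas phase, in 16 pairs, the order holds in the conductor-like model of acetonitrile in 14, turns in none and is too close to call in 2; the class's count takes in this pair too.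

For a further pair of this class, the gap in the gas phase carries over to the conductor-like model of acetonitrile as it is, within 0.8 kcal/mol in eight cases of ten; the barriers themselves move at least twice as far: 0.9 kcal/mol in the median against 0.4 kcal/mol; these numbers leave aside how near the continuum model comes to the truth.

The gap of this pair moves by 0.4 kcal/mol, which lies within the 0.8 kcal/mol that covers eight cases of ten; the pair's order holds: the propyl member has the lower barrier in the gas phase and in the conductor-like model of acetonitrile.

How often such an estimate holds was counted on some computed cases of the class; for further cases it may hold less often.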